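I start with the drawing: `Br[C:8]#[N+:7][O-:2].COC(=O)[C:3]#[C:1]c1ccccc1>>COC(=O)[c:3]1[o:2][n:7][c:8](Br)[c:1]1-c1ccccc1`. On the left, C8 carries the bromine and is triple-bonded to N7. N7 carries the positive charge and is bonded to O2, which carries the negative charge. In the other partner, C3 carries the ester group and C1 carries the phenyl ring. Now I compare the two sides. C8 ends up bonded to C1, and O2 ends up bonded to C3. Two bonds form, C8-C1 and O2-C3. The product is a five-membered ring made of C3, O2, N7, C8 and C1, with the bromine on C8, the phenyl ring on C1 and the ester group on C3.

The step drawn here, read from left to right, is a 1,3-dipolar cycloaddition of a nitrile oxide to an alkyne.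

I have one saddle point to deal with. How high is it? Which number do I call the barrier, and from which zero do I count it? I settle the convention now. Barriers are counted from the separated molecules; unless something else is named they are given in electronic energy, in the gas phase, at ωB97M-V/def2-TZVP//B3LYP-D3(BJ)/def2-SVP. My reference number is a barrier of 12.0 kcal/mol in electronic energy above the separated molecules at ωB97M-V/def2-TZVP//B3LYP-D3(BJ)/def2-SVP in the gas phase.

I keep the separated molecules as my zero and walk through the kinds of energy, one at a time. Zero-point energy comes next, and I note a barrier of 12.1 kcal/mol in electronic energy with zero-point energy above the separated molecules at ωB97M-V/def2-TZVP//B3LYP-D3(BJ)/def2-SVP in the gas phase. Enthalpy is the next stop, where I write down a barrier of 11.6 kcal/mol in enthalpy above the separated molecules at ωB97M-V/def2-TZVP//B3LYP-D3(BJ)/def2-SVP in the gas phase.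

Now I turn to free energy. Its activation value is the reversible work, at constant temperature and pressure, of reaching the transition state, and it enters the rate constant. With harmonic modes, I have a barrier of 24.2 kcal/mol in free energy (harmonic, 1 atm) above the separated molecules at ωB97M-V/def2-TZVP//B3LYP-D3(BJ)/def2-SVP in the gas phase. I change the treatment of the low modes and arrive at a barrier of 24.7 kcal/mol in free energy (low modes after Grimme, 1 atm) above the separated molecules at ωB97M-V/def2-TZVP//B3LYP-D3(BJ)/def2-SVP in the gas phase.

The standard state is still open. I go back to harmonic modes and take the other standard state, which brings me to a barrier of 22.3 kcal/mol in free energy (harmonic, 1 M) above the separated molecules at ωB97M-V/def2-TZVP//B3LYP-D3(BJ)/def2-SVP in the gas phase. With the low modes treated after Grimme again, I reach a barrier of 22.8 kcal/mol in free energy (low modes after Grimme, 1 M) above the separated molecules at ωB97M-V/def2-TZVP//B3LYP-D3(BJ)/def2-SVP in the gas phase.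

What about the zero itself? The two partners can also meet before they react. I keep the same saddle point and move the zero there. The calculation shows a barrier of 17.1 kcal/mol in electronic energy above the complex of the two partners at ωB97M-V/def2-TZVP//B3LYP-D3(BJ)/def2-SVP in the gas phase. For free energy from that same complex, I take a barrier of 19.4 kcal/mol in free energy (harmonic, 1 M) above the complex of the two partners at ωB97M-V/def2-TZVP//B3LYP-D3(BJ)/def2-SVP in the gas phase.

Where does the step lead? I note a -78.3 kcal/mol reaction energy in electronic energy between the minima at the two ends of the path at B3LYP-D3(BJ)/def2-SVP in the gas phase. The step ends with a -84.6 kcal/mol reaction energy in electronic energy between the minima at the two ends of the path at ωB97M-V/def2-TZVP//B3LYP-D3(BJ)/def2-SVP in the gas phase.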